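`Fc1ccc(-c2cc[n:4]cc2)cc1.C[C:8](=[O:9])[O:3][OH:5]`

Look at the two molecules and start with what sits on the atoms that will react. N4 is the ring nitrogen of a pyridine. It carries no hydrogen and no substituent, it has a ring carbon on each side, and the ring position opposite it bears a fluorophenyl group. In the peracid, O5 carries H5 and is joined to O3. O3 in turn is joined to C8, and C8 bears a methyl group and a double bond to O9.

Written out, the step is `Fc1ccc(-c2cc[n:4]cc2)cc1.C[C:8](=[O:9])[O:3][OH:5]>>Fc1ccc(-c2cc[n+:4]([O-:5])cc2)cc1.C[C:8]([OH:9])=[O:3]`. As drawn, from left to right, this step is an oxidation of a pyridine at nitrogen to its N-oxide by a peracid.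

Which bonds have to change? N4-O5 forms and H5-O9 forms, while O5-H5 breaks and O5-O3 breaks. That makes two bonds formed and two broken. O3-C8 rises to a double bond, and C8-O9 drops to a single bond. In the product, N4 has a positive formal charge and O5 a negative one.

How high is the barrier for all this? And how far does that number differ from one level to another? You need a geometry to begin with: the saddle point and the minima on both sides were optimised at B3LYP-D3(BJ)/def2-SVP, and every other level you meet today is a single point on those structures. The level is B3LYP-D3(BJ)/def2-SVP in the gas phase and the energies are given in electronic energy, unless something else is named; a barrier is counted from the separated molecules.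

What if you change the basis set alone? With B3LYP-D3(BJ)/def2-SVP as the reference, B3LYP-D3(BJ)/def2-TZVP//B3LYP-D3(BJ)/def2-SVP gives a barrier, counted from the separated molecules, that is 1.3 kcal/mol higher, in electronic energy in the gas phase. What if you keep the basis set and change the functional? With B3LYP-D3(BJ)/def2-SVP as the reference, PBE0-D3(BJ)/def2-SVP//B3LYP-D3(BJ)/def2-SVP gives a barrier, counted from the separated molecules, that is 3.6 kcal/mol higher, in electronic energy in the gas phase. And if both parts of the name change? With B3LYP-D3(BJ)/def2-SVP as the reference, M06-2X/6-31G(d)//B3LYP-D3(BJ)/def2-SVP gives a barrier, counted from the separated molecules, that is 13.0 kcal/mol higher, in electronic energy in the gas phase.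

Now take the barriers themselves, in the same order. The reference is a 12.2 kcal/mol barrier in electronic energy above the separated molecules at B3LYP-D3(BJ)/def2-SVP in the gas phase. Next to it you can write a 13.5 kcal/mol barrier in electronic energy above the separated molecules at B3LYP-D3(BJ)/def2-TZVP//B3LYP-D3(BJ)/def2-SVP in the gas phase. Then comes a 15.8 kcal/mol barrier in electronic energy above the separated molecules at PBE0-D3(BJ)/def2-SVP//B3LYP-D3(BJ)/def2-SVP in the gas phase. The list closes with a 25.2 kcal/mol barrier in electronic energy above the separated molecules at M06-2X/6-31G(d)//B3LYP-D3(BJ)/def2-SVP in the gas phase.

What about the two ends of the step, the reactants and the products? Keep the same order of levels. The calculation gives a reaction energy of -26.0 kcal/mol in electronic energy between the separate, relaxed molecules of the two sides at B3LYP-D3(BJ)/def2-SVP in the gas phase. Beside it stands a reaction energy of -25.0 kcal/mol in electronic energy between the separate, relaxed molecules of the two sides at B3LYP-D3(BJ)/def2-TZVP//B3LYP-D3(BJ)/def2-SVP in the gas phase. Then you have a reaction energy of -27.8 kcal/mol in electronic energy between the separate, relaxed molecules of the two sides at PBE0-D3(BJ)/def2-SVP//B3LYP-D3(BJ)/def2-SVP in the gas phase. The step closes with a reaction energy of -21.5 kcal/mol in electronic energy between the separate, relaxed molecules of the two sides at M06-2X/6-31G(d)//B3LYP-D3(BJ)/def2-SVP in the gas phase.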